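What exactly is "the barrier" of this step, if one saddle point can carry several numbers?

Start with the bonds in `CC[C@:2]1(c2ccc(F)cc2)[CH2:1][C:3](=O)[O:7]1>>CC[C:2](c1ccc(F)cc1)=[CH2:1].O=[C:3]=[O:7]`: C1-C3 breaks, C2-O7 breaks, C1-C2 rises to a double bond, and O7-C3 rises to a double bond. Two bonds break, and the other two stay between atoms already joined.

Now read the reactant `CC[C@:2]1(c2ccc(F)cc2)[CH2:1][C:3](=O)[O:7]1` piece by piece. It holds a four-membered ring with one oxygen in it. C1 is a methylene carbon between C2 and C3. C2 carries an ethyl group and a fluorophenyl group, and C3 carries the carbonyl oxygen. On the other side stand the alkene `[CH2:1]=[C:2](CC)c1ccc(F)cc1`, with C1 and C2 as its double bond, and `O=[C:3]=[O:7]`, made of C3, O7 and the carbonyl oxygen. The step drawn here, read from left to right, is a loss of carbon dioxide from a beta-lactone ([2+2] cycloreversion to an alkene).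

Between these two ends lies one saddle point. What number does it get? From which minimum is the climb counted? What does a change of level do to that number? And what does the surrounding medium do to it?

Any energy needs its terms stated. Barriers are counted from the reactant at its lowest located minimum; unless something else is named they are given in electronic energy, in the gas phase, at ωB97M-V/def2-TZVP//B3LYP-D3(BJ)/def2-SVP. On those terms the step has a barrier of 37.7 kcal/mol in electronic energy above the reactant at its lowest located minimum at ωB97M-V/def2-TZVP//B3LYP-D3(BJ)/def2-SVP in the gas phase.

Only one molecule goes into this step. Traced back along the path, the same saddle point has a barrier of 34.5 kcal/mol in electronic energy above the minimum at the reactant end of the path at ωB97M-V/def2-TZVP//B3LYP-D3(BJ)/def2-SVP in the gas phase.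

Next, keep the geometries and change only the method behind the energy. The barrier in electronic energy above the reactant at its lowest located minimum in the gas phase, always with the saddle point and the minima on both sides as optimised at B3LYP-D3(BJ)/def2-SVP, comes to 31.1 kcal/mol at B3LYP-D3(BJ)/def2-SVP, 30.8 kcal/mol at B3LYP/6-31G(d), 30.0 kcal/mol at B3LYP-D3(BJ)/6-31G(d), 41.0 kcal/mol at M06-2X/6-31G(d) and 37.7 kcal/mol at ωB97M-V/def2-TZVP. Each of these can be set against the level of the geometries themselves, one comparison at a time. Take the opening comparison: in electronic energy in the gas phase, the change from B3LYP-D3(BJ)/def2-SVP to B3LYP/6-31G(d)//B3LYP-D3(BJ)/def2-SVP moves the barrier, counted from the reactant at its lowest located minimum, by 0.4 kcal/mol, which counts as about the same. In the second comparison, in electronic energy in the gas phase, the change from B3LYP-D3(BJ)/def2-SVP to B3LYP-D3(BJ)/6-31G(d)//B3LYP-D3(BJ)/def2-SVP lowers the barrier, counted from the reactant at its lowest located minimum, by 1.2 kcal/mol. And in the third, in electronic energy in the gas phase, the change from B3LYP-D3(BJ)/def2-SVP to M06-2X/6-31G(d)//B3LYP-D3(BJ)/def2-SVP raises the barrier, counted from the reactant at its lowest located minimum, by 9.8 kcal/mol.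

Last comes the medium. Two continuum treatments of one solvent stand side by side. Going from the gas phase to a conductor-like polarizable continuum model of acetonitrile at B3LYP-D3(BJ)/def2-SVP, in electronic energy, lowers the barrier, counted from the reactant at its lowest located minimum, by 7.3 kcal/mol. Going from the gas phase to the SMD (solvation model based on density) continuum model of acetonitrile at B3LYP-D3(BJ)/def2-SVP, in electronic energy, lowers the barrier, counted from the reactant at its lowest located minimum, by 6.6 kcal/mol. Then come two treatments of a second solvent. Going from the gas phase to a conductor-like polarizable continuum model of toluene at B3LYP-D3(BJ)/def2-SVP, in electronic energy, lowers the barrier, counted from the reactant at its lowest located minimum, by 3.8 kcal/mol. Going from the gas phase to the SMD (solvation model based on density) continuum model of toluene at B3LYP-D3(BJ)/def2-SVP, in electronic energy, lowers the barrier, counted from the reactant at its lowest located minimum, by 3.2 kcal/mol.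

Where does the step lead? It ends at the alkene and carbon dioxide. The path shows a reaction energy in electronic energy between the minima at the two ends of the path at B3LYP-D3(BJ)/def2-SVP in the gas phase that comes to -16.7 kcal/mol. The calculation closes on a reaction energy in electronic energy between the minima at the two ends of the path at ωB97M-V/def2-TZVP//B3LYP-D3(BJ)/def2-SVP in the gas phase that comes to -13.4 kcal/mol.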